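How high is the barrier of the step `[CH:1]#[N+:6][S-:5].C[CH:8]=[CH2:9]>>C[C@@H:8]1[S:5][N:6]=[CH:1][CH2:9]1`, and what does its transition state look like?

Visible to the forecaster were the structures, the bonds that change, the level and the medium; hidden were all numbers of the calculation. Partner A is `[CH:1]#[N+:6][S-:5]`, which bears C1, S5 and N6, and partner B is `[CH2:9]=[CH:8]C`, which bears C8 and C9. The drawn product `C[C@H:8]1[CH2:9][CH:1]=[N:6][S:5]1` is a five-membered ring with one sulfur, one nitrogen and three carbons. Two bonds form, C1-C9 and S5-C8, and C8 carries the methyl group. C1-N6 drops to a double bond, and C9-C8 drops to a single bond.

The forecaster reasoned that C1 was the most electrophilic site of the dipole and that C9 was the most exposed end of the alkene. It expected C1-C9 to be the better developed bond at the saddle point. It expected S5-C8 to stay long there, since that bond would join a large atom to a substituted carbon. The forecaster reasoned that two sigma bonds would be built at the expense of two weaker pi interactions, so the step should be strongly exothermic and the transition state should come early. The forecaster reasoned that the dipole was weakly stabilized and reactive, which would keep the intrinsic barrier down. It argued that the entropy penalty would be mostly paid in a barrier counted from the preformed complex.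

In the calculation the path runs in one stage, through a saddle point with a single imaginary frequency of 352i cm-1. The optimised structure has C1-C9 measuring 2.22 Å at the transition state, and the forecast of 2.20 Å for C1-C9 came out 0.02 Å too short, which counts as a hit. At the sulfur end the geometry has S5-C8 measuring 2.92 Å, and the forecast of 2.60 Å for S5-C8 came out 0.32 Å too short. For comparison, the finished ring holds C1-C9 measuring 1.51 Å at the product end of the path, with S5-C8 measuring 1.87 Å. Turning to the motion across the saddle point, C1-C9 makes up 85% of the stretching of the two forming bonds in the imaginary mode, and S5-C8 makes up 15% of the stretching of the two forming bonds in the imaginary mode.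

How far have the bonds come by the measure of electrons shared? For this question, bond orders are Wiberg bond orders in the IAO basis and charges are IAO charges, at B3LYP-D3(BJ)/def2-SVP. The saddle point carries a bond order of 0.29 for C1-C9 at the transition state, next to a bond order of 0.21 for S5-C8. The two multiple bonds of the partners stand at a bond order of 2.24 for C1-N6 and a bond order of 1.67 for C9-C8. C1-C9 has made 28% of its change in bond order, and S5-C8 has made 22% of its change in bond order. On average the two forming bonds stand at 25% of their change in bond order. The blind forecast that the transition state would be early holds: the transition state is early.

Energies come next, and energies are given in free energy (low modes after Grimme, 1 M) at ωB97M-V/def2-TZVP//B3LYP-D3(BJ)/def2-SVP in the gas phase, unless something else is named, and a barrier is counted from the complex of the two partners. Bringing each partner into its shape at the saddle point has a price, and the electronic distortion energy of partner A at B3LYP-D3(BJ)/def2-SVP in the gas phase, 12.5 kcal/mol, is larger than that of partner B, 4.0 kcal/mol. In the energy balance of the saddle point, the 12.5 kcal/mol of electronic energy to distort partner A, the 4.0 kcal/mol of electronic energy to distort partner B and the electronic interaction energy of -12.1 kcal/mol between them add up to the barrier of 4.4 kcal/mol in electronic energy above the separated molecules at B3LYP-D3(BJ)/def2-SVP in the gas phase.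

What do the orbitals of the two partners offer? Partner A has the HOMO of partner A at -6.3 eV at B3LYP-D3(BJ)/def2-SVP and the LUMO of partner A at -0.7 eV at B3LYP-D3(BJ)/def2-SVP. Partner B has the HOMO of partner B at -7.0 eV at B3LYP-D3(BJ)/def2-SVP and the LUMO of partner B at 0.4 eV at B3LYP-D3(BJ)/def2-SVP. Across the two partners, the gap from the HOMO of partner A to the LUMO of partner B at B3LYP-D3(BJ)/def2-SVP, 6.7 eV, is larger than the gap from the HOMO of partner B to the LUMO of partner A at B3LYP-D3(BJ)/def2-SVP, 6.4 eV. As for the flow of charge, partner A has taken up 0.04 e of charge at the transition state, and partner B has given up 0.04 e of charge at the transition state. Looking at the sulfur atom alone, the path starts with S5 with a charge of -0.09 e at the reactant end of the path and reaches the saddle point with S5 with a charge of -0.01 e at the transition state.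

The ring closure as a whole comes with a -43.3 kcal/mol reaction energy in free energy (low modes after Grimme, 1 M) between the minima at the two ends of the path at ωB97M-V/def2-TZVP//B3LYP-D3(BJ)/def2-SVP in the gas phase. The climb to the saddle point comes to a 15.0 kcal/mol barrier in free energy (low modes after Grimme, 1 M) above the complex of the two partners at ωB97M-V/def2-TZVP//B3LYP-D3(BJ)/def2-SVP in the gas phase. The blind forecast of 20.0 kcal/mol for the barrier in free energy (low modes after Grimme, 1 M) above the complex of the two partners at ωB97M-V/def2-TZVP//B3LYP-D3(BJ)/def2-SVP in the gas phase came out 5.0 kcal/mol too high.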